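Bonds to make in `O=c1o[cH:6][cH:4][cH:9][c:3]1C(F)(F)F.Br[C:5]#[CH:2]>>O=C1O[C@@H:6]2[CH:4]=[CH:9][C@@:3]1(C(F)(F)F)[C:5](Br)=[CH:2]2`: C3-C5 and C6-C2, with none drawn as breaking. The ring partner `O=c1o[cH:6][cH:4][cH:9][c:3]1C(F)(F)F` is a six-membered ring holding one oxygen, with a carbonyl on a carbon next to that oxygen. Its C3 bears a trifluoromethyl group and sits next to the carbonyl carbon, and C6 is the ring carbon bonded to the ring oxygen. The alkyne `[CH:2]#[C:5]Br` brings C5 and C2: C5 pairs with C3, C2 with C6. In the product, C9-C4 and C5-C2 are drawn double.

One thing is swapped between the two reactions: the group on C5. Here it is a bromine. In the other member the alkyne is `[CH:2]#[C:5]C(F)(F)F`, with a trifluoromethyl group in that place. The swapped group therefore stands directly on an atom that gains a bond, while C2 carries a hydrogen in both members. The ring partner is identical in both.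

Open questions: what does the swap do to the barrier? What happens at C5, and at C2, one bond away from it?

For the energies, what follows is electronic energy at ωB97M-V/def2-TZVP on geometries from B3LYP-D3(BJ)/def2-SVP in the gas phase wherever nothing else is named, with each barrier counted from the separated molecules. In the calculation, from the trifluoromethyl member to the bromo member the barrier in electronic energy above the separated molecules at ωB97M-V/def2-TZVP//B3LYP-D3(BJ)/def2-SVP in the gas phase goes up by 1.5 kcal/mol, from 24.4 kcal/mol to 25.9 kcal/mol.

Next, the two saddle points. For what comes now, the charges are IAO charges and the bond orders are of Wiberg's kind, in the IAO basis, at B3LYP-D3(BJ)/def2-SVP. Where on the path do they stand? The transition state is early in both members.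

The group sits on C5, and C5 belongs to C3-C5. The bond to ask about now is C3-C5, then C6-C2, the one at the other alkyne end. How much of its change in bond order has each made, and what do the ring atoms C3 and C6 carry? The two members are about the same in the share of its change in bond order that C3-C5 has made, the share of its change in bond order that C6-C2 has made, the charge on C3 and the charge on C6, all at the transition state. Within the bromo member, which of the two has come further? At the transition state of the bromo member, C6-C2 is further along than C3-C5.

At the product end, the reaction energy in electronic energy between the separate, relaxed molecules of the two sides at ωB97M-V/def2-TZVP//B3LYP-D3(BJ)/def2-SVP in the gas phase for the trifluoromethyl member, -40.9 kcal/mol, is higher than that for the bromo member, -42.0 kcal/mol. Note to self: the level used for the geometries has its own barriers, and there the barrier in electronic energy above the separated molecules at B3LYP-D3(BJ)/def2-SVP in the gas phase for the bromo member, 20.5 kcal/mol, is higher than that for the trifluoromethyl member, 19.2 kcal/mol.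

What remains is the pair of alkyne carbons. C5 carries the swapped group, and at that atom the charge on C5 at the transition state of the trifluoromethyl member, -0.09 e, is more positive than that at the transition state of the bromo member, -0.16 e. One bond away, at the hydrogen-bearing end, the charge on C2 at the transition state of the bromo member, -0.22 e, is more negative than that at the transition state of the trifluoromethyl member, -0.16 e.

Does the charge on C2 at the transition state go along with the barrier here?

In this pair the lower barrier in electronic energy above the separated molecules at ωB97M-V/def2-TZVP//B3LYP-D3(BJ)/def2-SVP in the gas phase goes with the less negative charge on C2 at the transition state.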